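`F[C:8]([CH:2]=[CH2:4])=[CH2:7].Fc1ccc(C[CH:1]=[O:5])cc1`

One group is swapped and nothing else: the methylene carbon attached to the aldehyde carbon C1 carries a 4-fluorophenyl group in one member and a dimethylcarbamoyl group in the other. The 4-fluorophenyl member is drawn as `F[C:8]([CH:2]=[CH2:4])=[CH2:7].Fc1ccc(C[CH:1]=[O:5])cc1>>Fc1ccc(C[C@H:1]2[CH2:4][CH:2]=[C:8](F)[CH2:7][O:5]2)cc1`. The dimethylcarbamoyl member is drawn as `F[C:8]([CH:2]=[CH2:4])=[CH2:7].CN(C)C(=O)C[CH:1]=[O:5]>>CN(C)C(=O)C[C@@H:1]1[CH2:4][CH:2]=[C:8](F)[CH2:7][O:5]1`.

Reading the labels, the diene is identical in the two reactions: C4 and C7 are its methylene ends, C2 is the inner carbon bearing hydrogen, and the fluorine sits on C8. C4-C1 forms and C7-O5 forms, so a ring of six atoms closes through O5, C1, C4, C2, C8 and C7. In the drawn product, C2-C8 rises to a double bond, while C4-C2 and C8-C7 each drop to a single bond, and C1-O5 drops to a single bond as well.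

Now to place the change. C1 gets a new bond, and the methylene beside it gets none. The varied group hangs on that methylene, so its attachment point is two bonds away from a reacting atom and it stands on none of them itself.

Open questions for later me: what does the swap do to the barrier? Do the two new bonds look any different at the saddle point? Where does each reaction end?

Energy convention for these notes: energies are given in electronic energy at ωB97M-V/def2-TZVP//B3LYP-D3(BJ)/def2-SVP in the gas phase and a barrier is counted from the separated molecules, unless something else is named. On the barrier itself, going from the dimethylcarbamoyl member to the 4-fluorophenyl member raises the barrier in electronic energy above the separated molecules at ωB97M-V/def2-TZVP//B3LYP-D3(BJ)/def2-SVP in the gas phase by 1.7 kcal/mol, from 25.9 kcal/mol to 27.6 kcal/mol.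

Next, the transition state of each member. The group sits beside C1. The bond to start with is C4-C1, the one closing onto that carbon: how long is it in each member? Then comes C7-O5, the other new bond, at the oxygen of the same carbonyl: how long is that one, and how evenly do the two bonds change? For anything on bond change, the bond orders are of Wiberg's kind, in the IAO basis, at B3LYP-D3(BJ)/def2-SVP. Side by side, the two members are about the same in the C4-C1 distance, the C7-O5 distance, the mean share of their change in bond order that the two forming bonds have made and the synchronicity, all at the transition state. As for the place on the path, the transition state is central in both members.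

Then the end of the path, with the six-membered ring closed in each member: the reaction energy in electronic energy between the separate, relaxed molecules of the two sides at ωB97M-V/def2-TZVP//B3LYP-D3(BJ)/def2-SVP in the gas phase for the dimethylcarbamoyl member, -26.8 kcal/mol, and that for the 4-fluorophenyl member, -27.1 kcal/mol, are about the same.

One last look at the barrier pair, from the geometry calculations: the barrier in electronic energy above the separated molecules at B3LYP-D3(BJ)/def2-SVP in the gas phase for the 4-fluorophenyl member, 20.1 kcal/mol, is higher than that for the dimethylcarbamoyl member, 18.2 kcal/mol.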